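`[H]/N=[C:6](/[CH:1]=[CH:2]\O)[CH2:4]O`

Two bonds have to be dealt with at once here: C4-C2 forms and C4-C6 breaks. That is what the drawn structures demand, and it is worth checking against them. The reactant is `[H]/N=[C:6](/[CH:1]=[CH:2]\O)[CH2:4]O`. In it C6 is the imine carbon; it bears the hydroxymethyl carbon C4 on one side and the chain C1, C2 on the other, and C2 carries a hydroxyl group. The product is `N=[C:6]=[CH:1][CH:2](O)[CH2:4]O`. There C4 sits on C2, and C6 is left with nitrogen and C1 as its neighbours. So the hydroxymethyl group moves from one end of the three-carbon unit C6, C1, C2 to the other end. The two bonds in between change as well. C6-C1 rises to a double bond. C2-C1 drops to a single bond. The whole change is `[H]/N=[C:6](/[CH:1]=[CH:2]\O)[CH2:4]O>>N=[C:6]=[CH:1][CH:2](O)[CH2:4]O`.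

The reacting atoms C4, C6, C1 and C2 form a ring of four atoms at the transition state. What has to be known beyond that? Where on the path does the transition state lie? How do the two bonds at C4 stand there? Does the path pause anywhere? And how high is the climb?

Two conventions are needed to read any answer. On the bonds, by bond order is meant the Wiberg bond order in the IAO basis, by charge the IAO charge. On the energies, what follows is electronic energy at B3LYP-D3(BJ)/def2-SVP in the gas phase wherever nothing else is named, with each barrier counted from the minimum at the reactant end of the path.

Now along the path, starting near the reactant end. The thing to look at is the position of C4 between its old partner C6 and its new partner C2, and the price of standing there. In the calculation, at 25% of the stretch of the path in which the bonds change the electronic energy at B3LYP-D3(BJ)/def2-SVP in the gas phase is 73.3 kcal/mol above the minimum at the reactant end of the path, with C4-C2 at 2.54 Å (bond order 0.03), C4-C6 at 2.04 Å (0.72).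

Next the saddle point itself has to be located. By the computed path, the transition state comes at 47% of the stretch of the path in which the bonds change. How that position is to be classed is a separate matter, and judged by how far the bond changes have come, the transition state is central. As for the two bonds at C4, at the transition state, C4-C6 is further along than C4-C2. A sceptic asks for a finer measure for each bond on its own. For the bond that breaks, C4-C6 reaches half of its change at 40% of the stretch of the path in which the bonds change. For the bond that forms, C4-C2 reaches half of its change at 55% of that stretch. On the question of a pause, the path runs in one stage.

Then the height. The top of this path stands at a barrier of 95.8 kcal/mol in electronic energy above the minimum at the reactant end of the path at B3LYP-D3(BJ)/def2-SVP in the gas phase. One model alone is a thin basis for such a number, and a second energy on the same geometries yields a barrier of 99.9 kcal/mol in electronic energy above the minimum at the reactant end of the path at ωB97M-V/def2-TZVP//B3LYP-D3(BJ)/def2-SVP in the gas phase.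

What remains is the product end. The points to check are whether C4 has arrived at C2, what is left between C4 and C6, and where the energy stands. Near the close of the bond changes, at 99% of the stretch of the path in which the bonds change the electronic energy at B3LYP-D3(BJ)/def2-SVP in the gas phase is 38.2 kcal/mol above the minimum at the reactant end of the path, with C4-C2 at 1.81 Å (bond order 0.89), C4-C6 at 2.59 Å (0.01).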